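I start from the drawing: `CC/[C:4]([CH:2]=[CH2:6])=[CH:1]/[CH:8]=[C:3]=O>>CC[C:4]1=[CH:2][CH2:6][C:3](=O)[CH:8]=[CH:1]1`. C4 carries an ethyl group and a vinyl arm, which is C2 with its terminal methylene C6. C3 is the ketene carbon, doubly bonded to oxygen and to C8. C1 bears one hydrogen and links C4 to C8. C8 bears one hydrogen too. So the open chain has the ketene carbon at one end and the methylene at the other. As drawn, from left to right, this step is a six-electron ring closure of a dienylketene to a cyclohexa-2,4-dienone.

Now I list the changes. One bond forms: C3-C6. No bond breaks as drawn. C3-C8 drops to a single bond. C1-C4 drops to a single bond. C2-C6 drops to a single bond. C8-C1 rises to a double bond. C4-C2 rises to a double bond. The product holds a six-membered ring, and its oxygen is now a ketone oxygen.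

That leaves me with open questions. I take them one at a time.

How long is the new bond at the saddle point? The optimised structure has C3-C6 measuring 2.20 Å at the transition state, against C3-C6 measuring 1.53 Å at the product end of the path.

Next I need a measure of bonding. The bond orders are of Wiberg's kind, in the IAO basis and the charges are IAO charges, at B3LYP-D3(BJ)/def2-SVP. How far has each bond come? The new bond stands at C3-C6 with a bond order of 0.29 at the transition state, and C3-C6 has made 28% of its change in bond order. The two future double bonds show C8-C1 with a bond order of 1.28 and C4-C2 with a bond order of 1.24. The three double bonds of the drawn chain show C3-C8 with a bond order of 1.46, C1-C4 with a bond order of 1.53 and C2-C6 with a bond order of 1.60. Where does that place the saddle point between the two ends? The transition state is early. The path has a single stage.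

What charges do the two joining carbons carry? C3 shows 0.44 e on C3 at the reactant end of the path and 0.39 e on C3 at the transition state. C6 shows -0.29 e on C6 at the reactant end of the path and -0.33 e on C6 at the transition state.

Now I turn to energies. Unless something else is named, an energy here is an electronic energy at ωB97M-V/def2-TZVP on geometries from B3LYP-D3(BJ)/def2-SVP in the gas phase, and a barrier is counted from the minimum at the reactant end of the path. How high is the climb, and how much does the method matter? In the calculation, keeping the structures of the saddle point and of the minima on both sides as B3LYP-D3(BJ)/def2-SVP gave them, the barrier in electronic energy above the minimum at the reactant end of the path in the gas phase is 7.0 kcal/mol at B3LYP-D3(BJ)/def2-SVP, 6.5 kcal/mol at B3LYP-D3(BJ)/6-31G(d), 7.9 kcal/mol at B3LYP-D3(BJ)/def2-TZVP, 6.6 kcal/mol at PBE0-D3(BJ)/def2-TZVP and 10.8 kcal/mol at ωB97M-V/def2-TZVP.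

Where does the step finish? The computed path closes with a reaction energy in electronic energy between the minima at the two ends of the path at ωB97M-V/def2-TZVP//B3LYP-D3(BJ)/def2-SVP in the gas phase that comes to -30.2 kcal/mol.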